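In `Fc1ccc([N:6]=[N+:3]=[N-:7])cc1.CO[C:5]#[C:9]C>>CO[c:5]1[n:6](-c2ccc(F)cc2)[n:3][n:7][c:9]1C`, two bonds have to be made, N6-C5 and N7-C9, and no pair of bonded atoms has to come apart. As drawn, from left to right, this step is a 1,3-dipolar cycloaddition of an azide to an alkyne. The azide is `[N-:7]=[N+:3]=[N:6]c1ccc(F)cc1`, a chain of three nitrogens on a benzene ring. N6 is the nitrogen bonded to that ring, N3 is the central nitrogen with the formal positive charge, and N7 is the terminal nitrogen with the formal negative charge. A fluorine stands on the ring carbon para to N6. The alkyne is `C[C:9]#[C:5]OC`, with C5 and C9 joined by the triple bond. C5 carries a methoxy group through its oxygen, and C9 carries a methyl group. The product `CO[c:5]1[c:9](C)[n:7][n:3][n:6]1-c1ccc(F)cc1` holds one new ring of five atoms, a triazole made up of C5, N6, N3, N7 and C9. In it N6 bears the fluorophenyl group and is bonded to C5, which bears the methoxy group. N7 is bonded to C9, which bears the methyl group, and neither N3 nor N7 bears a substituent or a formal charge. C5-C9, drawn triple in the alkyne, is now a bond of the ring, and N6-N3 and N3-N7, drawn double in the azide, are bonds of the ring as well. The geometries come from B3LYP-D3(BJ)/def2-SVP; the barriers, electronic energies in the gas phase, count from the complex of the two partners. The barrier of this step: 20.3 kcal/mol at B3LYP/def2-SVP; 21.2 kcal/mol at B3LYP-D3(BJ)/def2-SVP; the move, +0.9 kcal/mol. Of its class 34 steps are computed alike: for them that move has a median of -1.1 kcal/mol, and eight of ten lie between -2.0 kcal/mol and -0.1 kcal/mol: this step lies over the upper end of that span. To estimate the barrier at B3LYP-D3(BJ)/def2-SVP of a next step computed alike, take its barrier at B3LYP/def2-SVP, add the median of the class and keep 1.0 kcal/mol as allowance; eight of ten or more of the counted steps lay inside. Taken as it is, this step's barrier at B3LYP/def2-SVP misses the one at B3LYP-D3(BJ)/def2-SVP by 0.9 kcal/mol; with the median added it reads 19.2 kcal/mol and misses by 2.0 kcal/mol: outside the allowance; on this step the median added makes the miss larger, not smaller. This step is one of the 34 steps counted.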